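Before any number is trusted, the fork itself has to be clear. Both paths begin from the same two molecules, `C/[N+:5]([O-:6])=[CH:3]/c1ccc(F)cc1` and `FC(F)(F)[C:2]#[CH:9]`. The first carries a formal positive charge on N5 and a formal negative charge on O6, with C3 joined to N5 by a double bond and bearing the fluorophenyl ring. The second is an alkyne whose C2 holds the trifluoromethyl group and whose C9 holds only a hydrogen. The ends C3 and O6 each have to find one alkyne carbon, and there are two ways to pair them.

On the substituted carbon at oxygen path, C3-C9 forms and O6-C2 forms, and the product is `C[N:5]1[O:6][C:2](C(F)(F)F)=[CH:9][C@H:3]1c1ccc(F)cc1`. On the substituted carbon at carbon path, C3-C2 forms and O6-C9 forms, and the product is `C[N:5]1[O:6][CH:9]=[C:2](C(F)(F)F)[C@@H:3]1c1ccc(F)cc1`. In each drawing C3-N5 drops to a single bond, and the triple bond of the alkyne is left as a double bond inside a new ring of five atoms. The atoms are the same on both sides of the fork; what differs is which neighbour the trifluoromethyl-bearing carbon receives.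

What is open, then? How close have the partners come at each transition state? How far have the new bonds come there? How high is each barrier from the common zero, and how big is the gap? What does each product return in energy?

Take the substituted carbon at oxygen path to begin with. The reacting atoms form a ring of five atoms at its transition state, and the optimised structure has 2.22 Å for C3-C9 and 2.03 Å for O6-C2 at the transition state of the substituted carbon at oxygen path. A distance alone does not tell how much bonding there is, and a measure has to be fixed: bond orders are Wiberg bond orders in the IAO basis, at B3LYP-D3(BJ)/def2-SVP. By that measure C3-C9 has made 33% of its change in bond order at the transition state of the substituted carbon at oxygen path, and O6-C2 has made 32% of its change in bond order.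

Now the same two questions for the other pairing. Its transition state is again a ring of five reacting atoms, and it shows 2.28 Å for C3-C2 and 1.98 Å for O6-C9 at the transition state of the substituted carbon at carbon path. As for the bonding, C3-C2 has made 28% of its change in bond order, while O6-C9 has made 33% of its change in bond order. Where on the way from reactants to product do these two saddle points lie? In the calculation, the transition state is early in both paths.

Geometry says nothing yet about height. An energy is meaningless until its convention is known: unless something else is named, an energy here is an electronic energy at ωB97M-V/def2-TZVP on geometries from B3LYP-D3(BJ)/def2-SVP in the gas phase, and a barrier is counted from the separated molecules. With the zero shared by both paths, the two barriers can be set side by side: going from the substituted carbon at carbon path to the substituted carbon at oxygen path raises the barrier in electronic energy above the separated molecules at ωB97M-V/def2-TZVP//B3LYP-D3(BJ)/def2-SVP in the gas phase by 1.5 kcal/mol, from 9.3 kcal/mol to 10.8 kcal/mol. The verdict is worded with its proper limit: the substituted carbon at carbon path is favoured over the substituted carbon at oxygen path, of the paths computed.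

A sceptic asks next whether the products differ as well. On that point, the reaction energy in electronic energy between the separate, relaxed molecules of the two sides at ωB97M-V/def2-TZVP//B3LYP-D3(BJ)/def2-SVP in the gas phase on the substituted carbon at carbon path, -54.2 kcal/mol, is lower than that on the substituted carbon at oxygen path, -50.2 kcal/mol.

One last check remains. Does the order of the barriers depend on the refined energies alone, or is it already present where the geometries were optimised? There, the barrier in electronic energy above the separated molecules at B3LYP-D3(BJ)/def2-SVP in the gas phase on the substituted carbon at oxygen path, 6.9 kcal/mol, is higher than that on the substituted carbon at carbon path, 4.7 kcal/mol.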